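Start with the drawing, `O=C(C(F)(F)F)[C:8]#[N+:3][S-:2].CO[C@@H](C)[CH:7]=[O:1]>>CO[C@@H](C)[C@@H:7]1[S:2][N:3]=[C:8](C(=O)C(F)(F)F)[O:1]1`, and with what sits on the reacting atoms. Partner A is `O=C([C:8]#[N+:3][S-:2])C(F)(F)F`, which bears S2, N3 and C8, and partner B is `CO[C@@H](C)[CH:7]=[O:1]`, which bears O1 and C7. C8 carries a ketone carbonyl with a trifluoromethyl group on it, and the chain S2, N3, C8 is drawn with a positive nitrogen and a negative sulfur. C7 is the aldehyde carbon, with one hydrogen, and beside it stands a stereocentre bearing a methoxy group and a methyl group. The step drawn here, read from left to right, is a 1,3-dipolar cycloaddition of a nitrile sulfide to a carbonyl group.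

Two bonds form, C8-O1 and S2-C7. C8-N3 is drawn triple on the left and double on the right, and O1-C7 drops to a single bond. The product is drawn with a five-membered ring.

Which pairing of a filled orbital with an empty one lies closer in energy? The gap from the HOMO of partner B to the LUMO of partner A at B3LYP-D3(BJ)/def2-SVP, 3.5 eV, is smaller than the gap from the HOMO of partner A to the LUMO of partner B at B3LYP-D3(BJ)/def2-SVP, 6.2 eV.

How long are the new bonds at the saddle point? The optimised structure has 1.98 Å for C8-O1 and 2.57 Å for S2-C7 at the transition state. The finished ring has C8-O1 at 1.36 Å at the product end of the path and S2-C7 at 1.88 Å.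

How far has each new bond come? Bond orders are Wiberg bond orders in the IAO basis, at B3LYP-D3(BJ)/def2-SVP. C8-O1 has made 28% of its change in bond order at the transition state, and S2-C7 has made 34% of its change in bond order. And the two drawn multiple bonds? The saddle point has a bond order of 2.12 for C8-N3 and a bond order of 1.57 for O1-C7. On average the two forming bonds stand at 31% of their change in bond order. The path has a single stage, and this is an early transition state.

Now the energies. Barriers are counted from the complex of the two partners; unless something else is named they are given in electronic energy, in the gas phase, at ωB97M-V/def2-TZVP//B3LYP-D3(BJ)/def2-SVP. What does it cost to bend each partner into shape? The electronic distortion energy of partner B at B3LYP-D3(BJ)/def2-SVP in the gas phase, 4.5 kcal/mol, is smaller than that of partner A, 17.8 kcal/mol. Next comes an electronic interaction energy of -22.1 kcal/mol between the two distorted partners at the transition state at B3LYP-D3(BJ)/def2-SVP in the gas phase.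

How high is the climb? The calculation gives a 10.5 kcal/mol barrier in electronic energy above the complex of the two partners at ωB97M-V/def2-TZVP//B3LYP-D3(BJ)/def2-SVP in the gas phase. And where does the step end? It closes with a reaction energy of -37.9 kcal/mol in electronic energy between the minima at the two ends of the path at ωB97M-V/def2-TZVP//B3LYP-D3(BJ)/def2-SVP in the gas phase.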